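I start with the drawing. The trifluoromethyl member runs as `FC(F)(F)/[CH:1]=[CH:9]/[CH:4]=[CH2:6].O=C1C=C(F)C(=O)[CH:7]=[CH:5]1>>O=C1C=C(F)C(=O)[C@H:7]2[CH2:6][CH:4]=[CH:9][C@@H:1](C(F)(F)F)[C@@H:5]12`. The diene is `[CH2:6]=[CH:4]/[CH:9]=[CH:1]/C(F)(F)F`, and its partner is the ring `O=C1[CH:5]=[CH:7]C(=O)C(F)=C1`. C1 is one end of the diene, and it carries the trifluoromethyl group. C6 is the other end, a bare methylene. C5 and C7 are the two ring carbons of the double bond that reacts. The fluorine sits on the other ring double bond, further off. Two bonds form, C1-C5 and C6-C7. C4-C9 rises to a double bond. C6-C4 and C9-C1 drop to single bonds, and C7-C5 drops to a single bond.

Now the one change. The methyl member starts from the diene `[CH2:6]=[CH:4]/[CH:9]=[CH:1]/C`, with the same ring partner. The group that varies stands directly on C1, an atom that takes a new bond. I fix that and move on.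

The forecaster reasoned that the diene would supply electrons to the ring partner. It reasoned that the methyl group would push density into the diene and bring its filled orbital closer to the partner's empty one. It thought the trifluoromethyl group would pull density out and widen that gap. The forecaster argued that this group would also add repulsion at the forming bond. The forecaster concluded that the methyl member would have the lower barrier and guessed a size for the gap.

The setting, unless another is named: electronic energy, ωB97M-V/def2-TZVP//B3LYP-D3(BJ)/def2-SVP, the gas phase; a barrier is measured from the separated molecules. The blind forecast that the methyl member would have the lower barrier holds: the barrier in electronic energy above the separated molecules at ωB97M-V/def2-TZVP//B3LYP-D3(BJ)/def2-SVP in the gas phase for the methyl member, 11.4 kcal/mol, is lower than that for the trifluoromethyl member, 15.9 kcal/mol. On the size of the gap, the blind forecast of 4.0 kcal/mol for the gap by which the methyl member would lie below the other, both barriers taken in electronic energy above the separated molecules at ωB97M-V/def2-TZVP//B3LYP-D3(BJ)/def2-SVP in the gas phase, came out 0.5 kcal/mol too small, which counts as a hit. Stated from one member to the other, the calculation has it this way: the barrier in electronic energy above the separated molecules at ωB97M-V/def2-TZVP//B3LYP-D3(BJ)/def2-SVP in the gas phase of the trifluoromethyl member lies 4.5 kcal/mol above that of the methyl member.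

I go to the transition states. By bond order is meant the Wiberg bond order in the IAO basis, by charge the IAO charge, at B3LYP-D3(BJ)/def2-SVP. The group stands on C1. So I take C1-C5 now. In the optimised structures, C1-C5 at the transition state of the trifluoromethyl member, 2.26 Å, is shorter than that bond at the transition state of the methyl member, 2.35 Å. Then I take the other new bond. Here C6-C7 at the transition state of the trifluoromethyl member, 2.22 Å, is longer than that bond at the transition state of the methyl member, 2.09 Å.

I look inside each member. C1-C5 at the transition state of the methyl member, 2.35 Å, is longer than C6-C7, 2.09 Å. For the other member, C6-C7 at the transition state of the trifluoromethyl member, 2.22 Å, is shorter than C1-C5, 2.26 Å, and C1-C5 and C6-C7 are about equally far along at the transition state of the trifluoromethyl member. The transition state is early in both members.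

I turn to the atom that bears the group. On this atom, the charge on C1 at the transition state of the trifluoromethyl member, -0.16 e, is more negative than that at the transition state of the methyl member, -0.06 e. The two members are about the same in the charge on C6 and the charge on C7, all at the transition state.

I go on to the product end of the step, where the reaction energy in electronic energy between the separate, relaxed molecules of the two sides at ωB97M-V/def2-TZVP//B3LYP-D3(BJ)/def2-SVP in the gas phase for the methyl member, -42.2 kcal/mol, and that for the trifluoromethyl member, -42.4 kcal/mol, are about the same. I check the barriers once more. The barrier in electronic energy above the separated molecules at B3LYP-D3(BJ)/def2-SVP in the gas phase for the methyl member, 4.3 kcal/mol, is lower than that for the trifluoromethyl member, 8.3 kcal/mol.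

Does the C6-C7 distance go along with the barrier here?

In this pair the lower barrier in electronic energy above the separated molecules at ωB97M-V/def2-TZVP//B3LYP-D3(BJ)/def2-SVP in the gas phase goes with the shorter C6-C7 distance at the transition state.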